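`CC(=O)[C:9]#[N+:1][N-:8]C.C[C@H](C(F)F)[CH:2]=[O:5]`

Notes for later, one step only. The ring to watch has five atoms: C9, N1, N8, C2 and O5. The reaction as drawn: `CC(=O)[C:9]#[N+:1][N-:8]C.C[C@H](C(F)F)[CH:2]=[O:5]>>CC(=O)[C:9]1=[N:1][N:8](C)[C@@H:2]([C@H](C)C(F)F)[O:5]1`. As drawn, from left to right, this step is a 1,3-dipolar cycloaddition of a nitrile imine to a carbonyl group. Partner A is `C[N-:8][N+:1]#[C:9]C(C)=O`, which bears N1, N8 and C9, and partner B is `C[C@@H]([CH:2]=[O:5])C(F)F`, which bears C2 and O5.

Reading the drawing: two bonds form, C9-O5 and N8-C2. C9-N1 is drawn triple on the left and double on the right, and O5-C2 drops to a single bond. C9 carries an acetyl group and N8 a methyl group. C2 carries a hydrogen and a stereogenic carbon that bears a methyl and a difluoromethyl group. So the open questions are these: how long are the new bonds at the saddle point, how far has each come, which partner gives electrons, and what does it cost to bend each one into shape?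

Geometry comes next. The optimised saddle point has C9-O5 at 2.17 Å and N8-C2 at 2.09 Å at the transition state. The closed ring then has C9-O5 at 1.39 Å at the product end of the path and N8-C2 at 1.47 Å.

For the electronic picture, by bond order is meant the Wiberg bond order in the IAO basis, by charge the IAO charge, at B3LYP-D3(BJ)/def2-SVP. How far has each new bond come? C9-O5 has covered 21% of the way to its product bond order at the transition state, and N8-C2 has covered 33% of the way to its product bond order. Of the bonds already present, the same structure has C9-N1 with a bond order of 2.05 and O5-C2 with a bond order of 1.58. For N8-N1, drawn single on both sides, the calculation has N8-N1 with a bond order of 1.44. Where does this put the saddle point on the path? This is an early transition state, and the path has a single stage.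

Which partner gives electrons? Partner A has given up 0.18 e of charge at the transition state, and partner B has taken up 0.18 e of charge at the transition state. On the orbital side, the gap from the HOMO of partner A to the LUMO of partner B at B3LYP-D3(BJ)/def2-SVP, 5.3 eV, is smaller than the gap from the HOMO of partner B to the LUMO of partner A at B3LYP-D3(BJ)/def2-SVP, 5.9 eV.

Now the energies. For these, unless something else is named, barriers are counted from the separated molecules and given in free energy (low modes after Grimme, 1 atm), in the gas phase, at ωB97M-V/def2-TZVP//B3LYP-D3(BJ)/def2-SVP. What does the bending cost? The electronic distortion energy of partner B at B3LYP-D3(BJ)/def2-SVP in the gas phase, 6.7 kcal/mol, is smaller than that of partner A, 15.3 kcal/mol. Against that stands an electronic interaction energy of -24.6 kcal/mol between the two distorted partners at the transition state at B3LYP-D3(BJ)/def2-SVP in the gas phase.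

How high is the climb? The calculation gives an 18.3 kcal/mol barrier at ωB97M-V/def2-TZVP//B3LYP-D3(BJ)/def2-SVP in the gas phase, in free energy (low modes after Grimme, 1 atm), above the separated molecules. And where does the step end? It ends with a -39.0 kcal/mol reaction energy at ωB97M-V/def2-TZVP//B3LYP-D3(BJ)/def2-SVP in the gas phase, in free energy (low modes after Grimme, 1 atm), between the separate, relaxed molecules of the two sides.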